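The forecaster in this case could see the structures and the bonds that change, and it could see no number from the calculation. The reaction as drawn is `c1cc(N(C)C(c2c(c3c([n:7][cH:5]2)cc(C(F)(F)F)cc3)O)=O)ccc1.[CH3:3][Br:1]>>[n+:7]1([CH3:3])c2cc(ccc2c(c([cH:5]1)C(=O)N(c1ccccc1)C)O)C(F)(F)F.[Br-:1]`.

As drawn, the step is a displacement of halide from an alkyl halide by a pyridine-type ring nitrogen.

In the substrate, N7 is a ring atom bonded to C5 and bears no methyl group. The same ring system carries a hydroxyl group, a trifluoromethyl group and an amide group whose nitrogen bears a methyl group and a phenyl group. In the bromomethane, C3 is bonded to Br1. In the products, N7 carries C3 and a formal positive charge, and Br1 stands alone as bromide. N7-C3 forms and C3-Br1 breaks.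

The forecaster reasoned that two neutral partners would become an ion pair. It argued that nothing around them would ease this separation of charge. It expected the cost to raise the barrier and to make the transition state late. The forecaster judged N7 a weak nucleophile. It expected the trifluoromethyl group and the carboxamide to pull density away, and it expected the hydroxyl group to offset part of that pull. It expected departing bromide to gain some comfort from the hydrogen on C5. The large ring system should help to delocalise the positive charge. The forecaster assumed that the free energy correction should matter less than the electronic barrier. It expected C3-Br1 to be stretched well beyond its normal length. It expected N7-C3 to be fairly advanced. That bond should remain clearly longer than in the product. It concluded with one figure for the barrier and one for each of these two lengths.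

The first thing to ask for is the height of the barrier.

The source of the energies and geometries is OrbMol v2 (a neural network potential). The zero is the complex of both partners, with gas-phase free energy (1 atm, 298 K, low modes after Grimme), unless noted. The calculation arrives at a barrier that comes to 32.3 kcal/mol. The blind forecast of 27.0 kcal/mol for the barrier was 5.3 kcal/mol too low. A single starting conformer stands behind the barrier.

Next comes the state of the bonds. GFN2-xTB gave charges and Wiberg bond orders. The two reacting bonds carry a bond order of 0.52 for C3-Br1 in the transition structure, beside a bond order of 0.42 for N7-C3. Within the ring there is a bond order of 1.50 for C5-N7.

Two pictures describe the bond to bromine: C3-Br1 at 1.94 Å in the path's first minimum and C3-Br1 at 2.51 Å in the transition structure. The forecast of 2.52 Å for C3-Br1 came out 0.01 Å too long. The bond to nitrogen has two pictures as well: N7-C3 at 1.46 Å in the path's last minimum and N7-C3 at 1.91 Å in the transition state. The guess of 1.98 Å for N7-C3 lay 0.07 Å too long. The potential imitates ωB97M-V in def2-TZVPD.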